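Question: for the fragmentation `C[NH:3][CH:4](N)[CH:7](N)[C:8]#N>>N/[CH:7]=[CH:4]\N.C[NH:3][C:8]#N`, follow the changing bonds along the path and say where the transition state lies, how high it stands and in what order the bonds change.

Answer. The reactant `C[NH:3][CH:4](N)[CH:7](N)[C:8]#N` is a chain built on two neighbouring saturated carbons, C4 and C7. C4 carries one hydrogen, a primary amino group and the methylamino nitrogen N3. N3 itself bears a methyl group and one hydrogen. C7 carries one hydrogen, a primary amino group of its own and the cyano carbon C8, which is triply bonded to its nitrogen. The products are `N/[CH:7]=[CH:4]\N` and `C[NH:3][C:8]#N`. In the second of these the cyano carbon sits on the methylamino nitrogen, so the cyano group has moved from carbon to nitrogen and the chain has been cut at two places.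

Reading the two sides against each other gives the list of changes. N3-C8 forms. C7-C8 breaks. C4-N3 breaks. C4-C7 rises to a double bond, and each of its carbons keeps its amino group and its hydrogen. The four atoms N3, C4, C7 and C8 are joined in a ring of four atoms at the transition state, with the amino groups, the methyl group and the nitrile nitrogen all outside that ring.

Three things are open. Where on the path does the transition state lie? How high is it? Do the new bond and the two breaking bonds change as one, or one after the other?

Two conventions come in here: by bond order is meant the Wiberg bond order in the IAO basis, and what follows is electronic energy at B3LYP-D3(BJ)/def2-SVP in the gas phase wherever nothing else is named, with each barrier counted from the minimum at the reactant end of the path.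

On the reactant side of the summit, the thing to look at is how close the methylamino nitrogen stands to the cyano carbon, and what the two old bonds of the ring look like there. The calculation finds that 25% into the stretch of the path in which the bonds change, the electronic energy at B3LYP-D3(BJ)/def2-SVP in the gas phase stands at 37.9 kcal/mol above the minimum at the reactant end of the path; N3-C8 is 1.79 Å long (bond order 0.43), C7-C8 is 1.51 Å long (0.95), C4-N3 is 1.65 Å long (0.79).

Where is the summit? The calculation places it as follows: the transition state comes at 50% of the stretch of the path in which the bonds change. Its height comes out as a barrier of 50.0 kcal/mol in electronic energy above the minimum at the reactant end of the path at B3LYP-D3(BJ)/def2-SVP in the gas phase. On the same geometry the calculation gives a barrier of 56.5 kcal/mol in electronic energy above the minimum at the reactant end of the path at ωB97M-V/def2-TZVP//B3LYP-D3(BJ)/def2-SVP in the gas phase.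

Beyond the summit the same three bonds are to be read again, with an eye on the link between the cyano carbon and its old partner. The calculation finds that 75% into the stretch of the path in which the bonds change, the electronic energy at B3LYP-D3(BJ)/def2-SVP in the gas phase stands at 44.9 kcal/mol above the minimum at the reactant end of the path; N3-C8 is 1.44 Å long (bond order 0.97), C7-C8 is 1.82 Å long (0.51), C4-N3 is 2.52 Å long (0.06).

That leaves the question of sequence, for which the calculation gives two statements. Along the path C7-C8 lags behind N3-C8. Along the path C7-C8 lags behind C4-N3.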